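A: The forecaster saw the two reacting structures, the bonds that change, the level and the medium. It saw no number from the calculation: no energy, no length and no bond order.

B: Show me what it had in front of it.

A: `c1scc(c1NC(=O)NS(=O)(=O)c1ccc(Cl)cc1)-c1nc(O)c(O)c(n1)[C@]([O-:7])([NH2+:2]CCC)OC.c1cc[nH:1][c:6](=[O:10])c1>>c1c(ccc(c1)Cl)S(=O)(NC(Nc1cscc1-c1nc(c(c(n1)[C@@]([NH:2]CCC)([OH:7])OC)O)O)=O)=O.c1[n:1][c:6](ccc1)[OH:10]`

B: Read the left side for me.

A: The substrate has a tetrahedral carbon that bears O7, a methoxy group, N2 and a six-membered ring with two ring nitrogens. N2 carries a propyl group, H2 and a formal positive charge. O7 carries a formal negative charge. The pyridone has H1 on N1, and O10 is double-bonded to C6.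

B: And the right side?

A: The former H1 sits on O7 and the former H2 sits on O10. N2 is a neutral amine nitrogen, and N1 has lost its hydrogen. So O7-H1 and H2-O10 form, and N2-H2 and N1-H1 break.

A: The step is a proton relay by way of 2-pyridone which converts a zwitterionic tetrahedral adduct into the neutral form.

B: How did the forecaster reason toward a barrier?

A: The forecaster reasoned that the charge-separated adduct should be very high in energy in the gas phase. The forecaster argued that removing this separation should release a great deal of energy. The forecaster judged that this release would far outweigh the cost of moving the pyridone to its hydroxy tautomer, which it mistook for the less favoured form; for the free molecule in the gas phase, that tautomer is slightly the more stable. The forecaster inferred its barrier from that balance.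

B: And what would the transition state look like?

A: The forecaster reasoned that the bare alkoxide at O7 should be the strongest driving force. The forecaster expected H1 to lie closer to O7 than to N1 at the saddle. The O7-H1 distance should be only somewhat stretched beyond a normal bond. The N1-H1 distance should be clearly extended.

B: What kind of calculation answers this?

A: Behind the energies and structures stands OrbMol v2, which is a neural network potential. Barriers count from the starting minimum, in gas-phase electronic energy; at the reactant end the molecules form a single complex.

B: How high does the barrier lie?

A: The calculation yields a barrier of 4.8 kcal/mol. The blind guess of 2.5 kcal/mol for the barrier ended up 2.3 kcal/mol too low. The start is one located arrangement of the partners, in one conformer, which need not be the lowest.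

B: And the energy of the whole step?

A: This step has a reaction energy that comes to -1.1 kcal/mol between the path's two minima, where the products lie together as one complex. At this level and between these minima, the step releases less energy than the forecaster expected.

B: Now the geometry. Take H2 to begin with.

A: The reactants show an N2-H2 separation of 1.05 Å at the path's start, and the saddle point shows an N2-H2 separation of 1.43 Å at the saddle. On the other side of H2, the saddle point has H2-O10 of length 1.10 Å in the transition structure, and the products have H2-O10 of length 0.99 Å at the path's product end.

B: Can you put bond orders beside those lengths?

A: The Wiberg bond orders were computed with GFN2-xTB. Around H2 the computed values are N2-H2 with a bond order of 0.27 at the saddle and H2-O10 with a bond order of 0.59. In the pyridone ring the same structure has O10-C6 with a bond order of 1.26. Around H1 the values are O7-H1 with a bond order of 0.24 and N1-H1 with a bond order of 0.64.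

B: Give me the lengths around H1, beginning at O7.

A: The optimised saddle point has O7-H1 at 1.41 Å at the saddle. The forecast of 1.12 Å for O7-H1 proved 0.29 Å too short. The products show O7-H1 at 1.01 Å at the product end of the path.

B: And at N1?

A: The reactants have an N1-H1 distance of 1.04 Å in the path's first minimum, and the saddle point has an N1-H1 separation of 1.12 Å at the saddle point. The guess of 1.38 Å for N1-H1 proved 0.26 Å too long. The potential imitates ωB97M-V in def2-TZVPD. A correction fitted to DFT on similar steps lowered the energy of the saddle point by three tenths of a kcal/mol. Zero-point energy is not part of the electronic energies, while a hydrogen moves in this step. The drawing leaves out a hydrogen bond from a hydrogen on nitrogen of the substrate to O7, present at the start and at the transition state.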